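I begin with the drawing: `C[C@@H:4]([CH2:9][CH:2]=[CH2:6])[C:8](F)=[CH2:5]>>C/[CH:4]=[C:8](/F)[CH2:5][CH2:6][CH:2]=[CH2:9]`. C4 carries a methyl group and a hydrogen, and it is a drawn stereocentre. C8 sits next to it and carries the fluorine. C5 is the methylene end of the double bond on C8. C9 is a methylene that joins C4 to C2. C6 is the methylene end of the double bond on C2.

As drawn, from left to right, this step is a Cope rearrangement.

I read along the chain: C5, C8, C4, C9, C2, C6. That is six carbons in a row, with a double bond at each end. The middle link of that chain is C9-C4, and it breaks. The two ends of the chain are C5 and C6. Both are methylene carbons, and C6-C5 forms between them. C2-C9 rises to a double bond, and so does C4-C8. C6-C2 drops to a single bond, and so does C8-C5.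

Now I read the new chain in the product: C4, C8, C5, C6, C2, C9. Again there are six carbons with a double bond at each end, and the middle link is now C6-C5. The fluorine stays on C8 and the methyl group stays on C4, so the double bond between C4 and C8 carries both. That double bond is drawn with a fixed geometry.

I fix my terms now: energies are given in electronic energy at B3LYP-D3(BJ)/def2-SVP in the gas phase and a barrier is counted from the minimum at the reactant end of the path, unless something else is named. Also, bond orders are Wiberg bond orders in the IAO basis and charges are IAO charges.

I watch two bonds along the path, C6-C5 and C9-C4. 2% into the stretch of the path in which the bonds change, the electronic energy at B3LYP-D3(BJ)/def2-SVP in the gas phase stands at 12.0 kcal/mol above the minimum at the reactant end of the path; C6-C5 is 2.57 Å long (bond order 0.06), C9-C4 is 1.61 Å long (0.92).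

Where does the transition state lie? The transition state lies at 50% of the stretch of the path in which the bonds change.

How high is it? The calculation gives a barrier of 32.5 kcal/mol above the minimum at the reactant end of the path, in electronic energy at B3LYP-D3(BJ)/def2-SVP in the gas phase. Beside it stands a barrier of 38.2 kcal/mol above the minimum at the reactant end of the path, in electronic energy at ωB97M-V/def2-TZVP//B3LYP-D3(BJ)/def2-SVP in the gas phase.

At the transition state the reacting atoms form a ring of six atoms, a chair.

How far have the bond changes come at the transition state? Judged by how far the bond changes have come at the transition state, 50% on average (under 40% early, over 60% late), the transition state is central; the per cent of the stretch says where it lies on the way, which is another measure. In this calculation, the path has a single stage.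

How long are C6-C5 and C9-C4 at the transition state, and what are their bond orders? 50% into the stretch of the path in which the bonds change, the electronic energy at B3LYP-D3(BJ)/def2-SVP in the gas phase stands at 32.5 kcal/mol above the minimum at the reactant end of the path; C6-C5 is 2.09 Å long (bond order 0.47), C9-C4 is 2.08 Å long (0.46).

The path goes on beyond the point at 50% of that stretch: the energy there is still 33.5 kcal/mol above the minimum at the product end of the path. The step comes out with a reaction energy that comes to -1.0 kcal/mol between the minima at the two ends of the path, in electronic energy at B3LYP-D3(BJ)/def2-SVP in the gas phase.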